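Look at which groups sit on and next to the reacting atoms in the step as drawn: `CC(=O)[C:3]1=[CH:1][C@@H:5]2[C:2](=O)[O:10][C@@:8]1(c1ccccc1)[CH:4]=[CH:6]2>>O=[C:2]=[O:10].CC(=O)[c:3]1[c:8](-c2ccccc2)[cH:4][cH:6][cH:5][cH:1]1`. The step drawn here, read from left to right, is a retro-Diels-Alder loss of carbon dioxide from the bicyclic adduct of a 2-pyrone and an alkyne.

C8 is a bridgehead that carries a phenyl group and no hydrogen, with O10, C3 and C4 as its other neighbours. The other bridgehead, C5, carries one hydrogen and has C2, C1 and C6 as neighbours. Three bridges of two atoms each join C5 and C8: C2 with O10, C1 with C3, and C6 with C4. C2 is a carbonyl carbon and, with O10, forms the ester link of the lactone. C3 carries an acetyl group and a double bond joins it to C1, which carries one hydrogen. C4 and C6 each carry one hydrogen and are also joined by a double bond.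

Two bonds break: C5-C2 and C8-O10. The lactone bridge leaves as one molecule of carbon dioxide, in which O10-C2 rises to a double bond. The six carbons that remain, C1, C3, C8, C4, C6 and C5, make up a benzene ring in the product, with all six ring bonds drawn alike. C5-C6, C5-C1, C4-C8 and C8-C3 are single bonds in the reactant and gain double-bond character. C6-C4 and C1-C3 are double bonds in the reactant and ring bonds of the benzene ring in the product. The acetyl group on C3 and the phenyl group on C8 end up on neighbouring carbons of that ring.

A barrier is counted from the reactant at its lowest located minimum; every barrier here is an electronic energy at B3LYP-D3(BJ)/def2-SVP; no structure was relaxed in a solvent model: each such model acts on the gas-phase geometries as they are. For this step the calculation gives a barrier of 10.9 kcal/mol in the gas phase and of 8.0 kcal/mol in a conductor-like polarizable continuum model of acetonitrile: the change of medium shifts the barrier by -2.9 kcal/mol. With 367 steps of this class counted, a median shift of -1.0 kcal/mol is found, and a span of -1.8 kcal/mol to -0.2 kcal/mol for eight of ten; this step belongs to those counted and lies below that span. For a further step that belongs to this class, the estimate of the barrier in the conductor-like model of acetonitrile is the value in the gas phase less 1.0 kcal/mol; the margin that goes with the estimate is 0.8 kcal/mol, the farthest that the span runs from its median; the margin is on the shift alone, not on how true the continuum model is; the margin of this class is larger than half of its median shift (0.8 kcal/mol against 1.0 kcal/mol): in eight of ten counted steps the barrier shifts the same way, by -1.8 kcal/mol at one end and -0.2 kcal/mol at the other. On the present step 10.9 kcal/mol less 1.0 kcal/mol comes out at 9.9 kcal/mol, beside 8.0 kcal/mol computed in the conductor-like model of acetonitrile, so that 1.9 kcal/mol lies between the two, outside the margin; the barrier in the gas phase, left as it is, lies 2.9 kcal/mol from the value computed in the conductor-like model of acetonitrile.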